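Two bonds have to form, and the atoms allow two pairings. In `FC(F)(F)[C:3]#[N+:1][O-:2]` the new bonds start at C3 and O2; in `COC(=O)[C:6](Br)=[CH2:8]` they end at C6, which carries the bromine and the ester group, and at C8, the methylene end. One pairing is the substituted carbon at oxygen path: C3-C8 forms, O2-C6 forms, and the product is `COC(=O)[C@@:6]1(Br)[CH2:8][C:3](C(F)(F)F)=[N:1][O:2]1`. The other is the substituted carbon at carbon path: C3-C6 forms, O2-C8 forms, and the product is `COC(=O)[C@@:6]1(Br)[CH2:8][O:2][N:1]=[C:3]1C(F)(F)F`. On either path C3-N1 drops to a double bond and C6-C8 drops to a single bond, and a ring of five atoms closes, with C6 as a ring atom that keeps its bromine and its ester group. The drawings tell the two paths apart at one point alone: whether C6 ends up bonded to O2 or to C3.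

Three things are open, and the drawings answer none of them. How far have the new bonds come when each path reaches its transition state? How high is each barrier? And in what do the two transition states differ?

Progress needs a measure before it can be read, and here bond orders are Wiberg bond orders in the IAO basis, at B3LYP-D3(BJ)/def2-SVP. Start with the substituted carbon at oxygen path. How far has each new bond come there? C3-C8 has covered 32% of the way to its product bond order at the transition state of the substituted carbon at oxygen path, and O2-C6 has covered 14% of the way to its product bond order. Now the same question for the substituted carbon at carbon path, with its other pairing of atoms. C3-C6 has covered 28% of the way to its product bond order at the transition state of the substituted carbon at carbon path, and O2-C8 has covered 30% of the way to its product bond order.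

Shares of bond order are one thing, energy is another. To compare barriers, the convention has to be plain: barriers are counted from the separated molecules; unless something else is named they are given in electronic energy, in the gas phase, at ωB97M-V/def2-TZVP//B3LYP-D3(BJ)/def2-SVP. With that settled, how high does each path go? From the substituted carbon at carbon path to the substituted carbon at oxygen path the barrier in electronic energy above the separated molecules at ωB97M-V/def2-TZVP//B3LYP-D3(BJ)/def2-SVP in the gas phase goes down by 2.7 kcal/mol, from 12.5 kcal/mol to 9.8 kcal/mol. With that gap in hand, the substituted carbon at oxygen path is favoured over the substituted carbon at carbon path, of the paths computed.

A sceptic asks next whether the products differ as well. In the calculation, the reaction energy in electronic energy between the separate, relaxed molecules of the two sides at ωB97M-V/def2-TZVP//B3LYP-D3(BJ)/def2-SVP in the gas phase on the substituted carbon at carbon path, -51.1 kcal/mol, is higher than that on the substituted carbon at oxygen path, -55.3 kcal/mol.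

Then the transition states, one question at a time. Where do they stand on the road from reactants to product? The transition state is early in both paths. How much bond change has each path made when it gets there? The mean share of their change in bond order that the two forming bonds have made at the transition state of the substituted carbon at oxygen path, 23%, is smaller than that at the transition state of the substituted carbon at carbon path, 29%. Do the two new bonds keep pace on each path? The synchronicity at the transition state of the substituted carbon at carbon path, 0.98, is larger than that at the transition state of the substituted carbon at oxygen path, 0.62. Which bond has come further on each path? At the transition state of the substituted carbon at oxygen path, C3-C8 is further along than O2-C6, while O2-C8 and C3-C6 are about equally far along at the transition state of the substituted carbon at carbon path.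

What of the method that produced the geometries? The barrier in electronic energy above the separated molecules at B3LYP-D3(BJ)/def2-SVP in the gas phase on the substituted carbon at oxygen path, 4.2 kcal/mol, is lower than that on the substituted carbon at carbon path, 7.6 kcal/mol.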